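`CC(=O)[N:8]=[S@:1](c1cccc(Cl)c1)[CH2:7][C:2](C)=[CH2:9]`

Let us begin with what sits around the reacting atoms. S1 carries a chlorine-bearing aryl ring and the methylene carbon C7, and it is double-bonded to N8. N8 bears an acetyl group. C7 is bonded to C2, and C2 holds a methyl group and the terminal methylene carbon C9. We write the whole step on the board: `CC(=O)[N:8]=[S@:1](c1cccc(Cl)c1)[CH2:7][C:2](C)=[CH2:9]>>CC(=O)[N:8]([CH2:9][C:2](C)=[CH2:7])[S:1]c1cccc(Cl)c1`.

The step drawn here, read from left to right, is a [2,3] rearrangement of an allyl sulfilimine to an N-allyl sulfenamide.

Comparing the two sides, C9-N8 forms and C7-S1 breaks, while C2-C7 rises to a double bond, and C9-C2 and S1-N8 each drop to a single bond. Now we have some questions to put. How high is the saddle point between these two ends? What number do we quote when the kind of energy changes? And from which point do we start the count?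

We need a convention before any number goes up. The setting, unless another is named: electronic energy, ωB97M-V/def2-TZVP//B3LYP-D3(BJ)/def2-SVP, the gas phase, with a barrier measured from the reactant at its lowest located minimum.

In that setting, the calculation gives a barrier of 22.5 kcal/mol above the reactant at its lowest located minimum, in electronic energy at ωB97M-V/def2-TZVP//B3LYP-D3(BJ)/def2-SVP in the gas phase. Now we walk through the kinds of energy, one at a time. Adding the zero-point term, we write down a barrier of 21.6 kcal/mol above the reactant at its lowest located minimum, in electronic energy with zero-point energy at ωB97M-V/def2-TZVP//B3LYP-D3(BJ)/def2-SVP in the gas phase. Enthalpy is the next kind, and the computed value is a barrier of 21.2 kcal/mol above the reactant at its lowest located minimum, in enthalpy at ωB97M-V/def2-TZVP//B3LYP-D3(BJ)/def2-SVP in the gas phase. For free energy, our board shows a barrier of 23.0 kcal/mol above the reactant at its lowest located minimum, in free energy (harmonic, 1 atm) at ωB97M-V/def2-TZVP//B3LYP-D3(BJ)/def2-SVP in the gas phase. The treatment of the low modes comes next, and here we arrive at a barrier of 22.2 kcal/mol above the reactant at its lowest located minimum, in free energy (low modes after Grimme, 1 atm) at ωB97M-V/def2-TZVP//B3LYP-D3(BJ)/def2-SVP in the gas phase.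

One more choice remains. A standard state names the reference pressure or concentration at which a free energy is quoted, and for a dissolved species that reference is a concentration. With a concentration as the reference, the harmonic treatment has a barrier of 23.0 kcal/mol above the reactant at its lowest located minimum, in free energy (harmonic, 1 M) at ωB97M-V/def2-TZVP//B3LYP-D3(BJ)/def2-SVP in the gas phase. The low-mode treatment, on the same reference, has a barrier of 22.2 kcal/mol above the reactant at its lowest located minimum, in free energy (low modes after Grimme, 1 M) at ωB97M-V/def2-TZVP//B3LYP-D3(BJ)/def2-SVP in the gas phase.

Now for the zero of the count. So far we have kept the zero that our convention named. A second zero is the minimum at the reactant end of the path. The climb comes out as a barrier of 20.8 kcal/mol above the minimum at the reactant end of the path, in electronic energy at ωB97M-V/def2-TZVP//B3LYP-D3(BJ)/def2-SVP in the gas phase.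

Where does the step lead? The step has a -21.0 kcal/mol reaction energy between the minima at the two ends of the path, in electronic energy at ωB97M-V/def2-TZVP//B3LYP-D3(BJ)/def2-SVP in the gas phase. The step also has a -28.0 kcal/mol reaction energy between the minima at the two ends of the path, in electronic energy at B3LYP-D3(BJ)/def2-SVP in the gas phase.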